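Question: for the ring closure `C/[CH:6]=[C:9](N)/[C:7](O)=[CH:4]\C>>C[CH:6]1[C:9](N)=[C:7](O)[CH:4]1C`, how high is the barrier, how long is the forming bond at the transition state, and where along the path does that transition state lie?

On seeing the structures, the forecaster thought of a thermal ring closure of an open four-carbon diene. The drawn structures show what has to happen. The chain runs C6, C9, C7, C4, with a methyl group on each terminal carbon, an amino group on C9 and a hydroxy group on C7. C4-C6 forms, and a ring of four carbons results. C9-C6 drops to a single bond, and C7-C4 drops to a single bond. C7-C9 rises to a double bond inside the new ring. No bond breaks.

The forecaster reasoned that the cost would lie in the loss of conjugation and in the twisting of the two methyl-bearing ends. It reasoned that the small ring should be the less stable partner, so that the forward climb would be a costly one. The amino and hydroxy groups were expected to moderate this cost by supporting the ring double bond as it develops. The forecaster argued that one methyl group would have to point inward in the reacting arrangement, which should raise the starting conformer toward the transition state. The barrier was therefore expected to come out somewhat below that of the unsubstituted case. For the geometry, the forecaster pictured the forming bond roughly midway between the separation in the folded diene and the final ring bond. The transition state was expected to be central.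

Now the calculation, beginning with the geometry. At the saddle point the calculation gives a C4-C6 distance of 2.20 Å at the transition state, and the closed ring shows a C4-C6 distance of 1.59 Å at the product end of the path. A word on the measures used next: the bond orders are of Wiberg's kind, in the IAO basis and the charges are IAO charges, at B3LYP-D3(BJ)/def2-SVP. The new bond is found with a bond order of 0.55 for C4-C6 at the transition state, and C4-C6 has covered 55% of the way to its product bond order. For the two outer bonds of the chain the calculation gives a bond order of 1.27 for C7-C4 and a bond order of 1.26 for C9-C6. The inner bond has a bond order of 1.45 for C7-C9. As for the sequence, along the path the bonds change in one stage. The terminal carbons carry -0.20 e on C4 at the reactant end of the path and -0.19 e on C6. At the saddle point the calculation finds -0.13 e on C4 at the transition state and -0.14 e on C6.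

The energies need a convention: the level is ωB97M-V/def2-TZVP//B3LYP-D3(BJ)/def2-SVP in the gas phase and the energies are given in electronic energy, unless something else is named; a barrier is counted from the minimum at the reactant end of the path. The calculation gives a 43.6 kcal/mol barrier in electronic energy above the minimum at the reactant end of the path at ωB97M-V/def2-TZVP//B3LYP-D3(BJ)/def2-SVP in the gas phase. For the whole step it gives a reaction energy of 8.0 kcal/mol in electronic energy between the minima at the two ends of the path at ωB97M-V/def2-TZVP//B3LYP-D3(BJ)/def2-SVP in the gas phase.

The verdicts come guess by guess. On the climb: the blind forecast of 40.0 kcal/mol for the barrier in electronic energy above the minimum at the reactant end of the path at ωB97M-V/def2-TZVP//B3LYP-D3(BJ)/def2-SVP in the gas phase came out 3.6 kcal/mol too low. On the forming bond: the blind forecast of 2.15 Å for C4-C6 at the transition state came out 0.05 Å too short, which counts as a hit. On the place of the saddle point along the path: the blind forecast that the transition state would be central holds: the transition state is central.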